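`C=C/[CH:5]=[N+:2](/C)[O-:7].C/[N:1]=[CH:8]/CC(F)(F)F`

Five atoms form the ring in which the bonds change at the saddle point: C5, N2, O7, C8 and N1. The step as drawn is `C=C/[CH:5]=[N+:2](/C)[O-:7].C/[N:1]=[CH:8]/CC(F)(F)F>>C=C[C@@H:5]1[N:2](C)[O:7][C@@H:8](CC(F)(F)F)[N:1]1C`. As drawn, from left to right, this step is a 1,3-dipolar cycloaddition of a nitrone to an imine.

In the nitrone, C5 carries a vinyl group and a hydrogen and is double-bonded to N2. N2 bears a methyl group and O7, with a formal positive charge on N2 and a formal negative charge on O7. In the imine, N1 carries a methyl group and is double-bonded to C8, and C8 bears a hydrogen and a trifluoroethyl group. Two bonds form: C5-N1 and O7-C8. C5-N2 and N1-C8 each drop to a single bond. The product holds a ring of five atoms, with the vinyl group on C5, the trifluoroethyl group on C8, and a methyl group on each of the two nitrogens.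

The saddle point and the minima on both sides were optimised at B3LYP-D3(BJ)/def2-SVP, and each other level here is a single point on those geometries. What does going to another level do to the barrier of this step, and in which direction? What height does each level then give? Unless something else is named, an energy here is an electronic energy at B3LYP-D3(BJ)/def2-SVP in the gas phase and a barrier is counted from the separated molecules.

The first single point exchanges the basis set and keeps the functional: set against B3LYP-D3(BJ)/def2-SVP, B3LYP-D3(BJ)/6-31G(d)//B3LYP-D3(BJ)/def2-SVP moves the barrier, counted from the separated molecules, by 0.2 kcal/mol: the two values count as about the same; both barriers are in electronic energy in the gas phase. The next one keeps that basis set and exchanges the functional: set against B3LYP-D3(BJ)/def2-SVP, M06-2X/6-31G(d)//B3LYP-D3(BJ)/def2-SVP lowers the barrier, counted from the separated molecules, by 1.4 kcal/mol; both barriers are in electronic energy in the gas phase. The remaining two levels share one basis set, and each has a functional of its own. For the former of these, set against B3LYP-D3(BJ)/def2-SVP, PBE0-D3(BJ)/def2-TZVP//B3LYP-D3(BJ)/def2-SVP raises the barrier, counted from the separated molecules, by 3.9 kcal/mol; both barriers are in electronic energy in the gas phase. For the latter, set against B3LYP-D3(BJ)/def2-SVP, ωB97X-D/def2-TZVP//B3LYP-D3(BJ)/def2-SVP raises the barrier, counted from the separated molecules, by 6.6 kcal/mol; both barriers are in electronic energy in the gas phase.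

The heights themselves come in the same order of levels, opening with the level of the geometry: with the saddle point and the minima on both sides kept as optimised at B3LYP-D3(BJ)/def2-SVP, the barrier in electronic energy above the separated molecules in the gas phase comes to 15.6 kcal/mol at B3LYP-D3(BJ)/def2-SVP, 15.4 kcal/mol at B3LYP-D3(BJ)/6-31G(d), 14.2 kcal/mol at M06-2X/6-31G(d), 19.5 kcal/mol at PBE0-D3(BJ)/def2-TZVP and 22.2 kcal/mol at ωB97X-D/def2-TZVP.

What do the same levels give for the energy of the whole step, from the left side of the drawing to the right? The level of the geometry gives a -16.0 kcal/mol reaction energy at B3LYP-D3(BJ)/def2-SVP in the gas phase, in electronic energy, between the separate, relaxed molecules of the two sides. Next come a -16.4 kcal/mol reaction energy at B3LYP-D3(BJ)/6-31G(d)//B3LYP-D3(BJ)/def2-SVP in the gas phase, in electronic energy, between the separate, relaxed molecules of the two sides and a -27.1 kcal/mol reaction energy at M06-2X/6-31G(d)//B3LYP-D3(BJ)/def2-SVP in the gas phase, in electronic energy, between the separate, relaxed molecules of the two sides. The two remaining levels give a -16.7 kcal/mol reaction energy at PBE0-D3(BJ)/def2-TZVP//B3LYP-D3(BJ)/def2-SVP in the gas phase, in electronic energy, between the separate, relaxed molecules of the two sides and a -16.7 kcal/mol reaction energy at ωB97X-D/def2-TZVP//B3LYP-D3(BJ)/def2-SVP in the gas phase, in electronic energy, between the separate, relaxed molecules of the two sides. Outside that comparison, ωB97M-V/def2-TZVP, which benchmarks usually find more accurate, gives this step a barrier of 18.6 kcal/mol on the same geometries.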